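Start with what sits on the reacting atoms. In the diene `C[C:8]([CH:4]=[CH2:6])=[CH2:3]`, the methyl group stands on C8, which is bonded to the terminal methylene C3; C4 carries a hydrogen and is bonded to the other terminal methylene, C6. C3 and C6 are distinct ends as drawn. In the dienophile `COC(=O)[C:5](F)=[CH2:2]`, C5 bears both the fluorine and the ester group, whereas C2 is a plain methylene. Here too the two ends are distinct, and the drawing leaves open which end of one molecule meets which end of the other.

Two ways of joining them exist. One, `C[C:8]([CH:4]=[CH2:6])=[CH2:3].COC(=O)[C:5](F)=[CH2:2]>>COC(=O)[C@@:5]1(F)[CH2:6][CH:4]=[C:8](C)[CH2:3][CH2:2]1`, forms C6-C5 and C3-C2 and goes by the name para; its product is `COC(=O)[C@@]1(F)CC=C(C)CC1`. The other, `C[C:8]([CH:4]=[CH2:6])=[CH2:3].COC(=O)[C:5](F)=[CH2:2]>>COC(=O)[C@@:5]1(F)[CH2:3][C:8](C)=[CH:4][CH2:6][CH2:2]1`, forms C6-C2 and C3-C5 and goes by the name meta, with the product `COC(=O)[C@]1(F)CCC=C(C)C1`. Each product holds a six-membered ring. Each connectivity is reached by two paths, named exo and endo after the methoxycarbonyl group on the dienophile. That gives four paths from the same pair of molecules.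

Throughout, bond orders are Wiberg bond orders in the IAO basis, at B3LYP-D3(BJ)/def2-SVP. On all four paths C4-C8 gains double-bond character, and C6-C4, C8-C3 and C5-C2 each drop to a single bond. At each transition state the reacting atoms form a ring of six atoms. How far has each new bond come at each transition state? How high is each barrier, and do the para and meta closures, or the exo and endo arrangements, separate?

Take the para closure. The optimised structure has 2.46 Å for C6-C5 and 2.10 Å for C3-C2 at the transition state of the exo para path. In bond order, C6-C5 has made 24% of its change in bond order, and C3-C2 has made 44% of its change in bond order. Its endo counterpart shows 2.46 Å for C6-C5 and 2.07 Å for C3-C2 at the transition state of the endo para path. There, C6-C5 has made 24% of its change in bond order, and C3-C2 has made 46% of its change in bond order.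

The meta closure brings the other pair of bonds into play. The calculation has 2.12 Å for C6-C2 and 2.41 Å for C3-C5 at the transition state of the exo meta path. Here C6-C2 has made 42% of its change in bond order, and C3-C5 has made 26% of its change in bond order. Its endo counterpart shows 2.09 Å for C6-C2 and 2.43 Å for C3-C5 at the transition state of the endo meta path. There, C6-C2 has made 44% of its change in bond order, and C3-C5 has made 25% of its change in bond order.

Now the energies. Unless the sentence names something else, read every energy as electronic energy at ωB97M-V/def2-TZVP on geometries from B3LYP-D3(BJ)/def2-SVP in the gas phase and every barrier as measured from the separated molecules. For the four saddle points, in rising order of the barrier in electronic energy above the separated molecules at ωB97M-V/def2-TZVP//B3LYP-D3(BJ)/def2-SVP in the gas phase: the endo meta path, 18.8 kcal/mol, and the endo para path, 18.9 kcal/mol, and the exo meta path, 19.5 kcal/mol, and the exo para path, 19.5 kcal/mol, about the same. Within the endo pair, the barrier in electronic energy above the separated molecules at ωB97M-V/def2-TZVP//B3LYP-D3(BJ)/def2-SVP in the gas phase of the endo para path and that of the endo meta path lie 0.1 kcal/mol apart, which counts as about the same. In the calculation, the endo meta path and the endo para path lie too close to name a winner. Across the meta closure, the barrier in electronic energy above the separated molecules at ωB97M-V/def2-TZVP//B3LYP-D3(BJ)/def2-SVP in the gas phase of the endo meta path and that of the exo meta path lie 0.7 kcal/mol apart, which counts as about the same. The exo para path enters the same way: the barrier in electronic energy above the separated molecules at ωB97M-V/def2-TZVP//B3LYP-D3(BJ)/def2-SVP in the gas phase of the endo meta path and that of the exo para path lie 0.7 kcal/mol apart, which counts as about the same. The four paths together show a range of 0.7 kcal/mol between the lowest and the highest value of the barrier in electronic energy above the separated molecules at ωB97M-V/def2-TZVP//B3LYP-D3(BJ)/def2-SVP in the gas phase in the series.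

What sets the transition states apart in their bonds? On the para closure, at the transition state of the exo para path, C6-C5 is less advanced than C3-C2, and C3-C2 is further along than C6-C5 at the transition state of the endo para path. Where do the saddle points stand along the reaction coordinate? In the calculation, the transition state is early in all four paths.

And the products of the two closures? In rising order of the reaction energy in electronic energy between the separate, relaxed molecules of the two sides at ωB97M-V/def2-TZVP//B3LYP-D3(BJ)/def2-SVP in the gas phase: the endo para path, -49.8 kcal/mol, and the exo para path, -49.8 kcal/mol, and the endo meta path, -49.5 kcal/mol, and the exo meta path, -49.5 kcal/mol, about the same.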